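Look at `COC(=O)c1ccc([CH2:4][CH2:5][S@:3](C)=[O:9])cc1>>COC(=O)c1ccc([CH:4]=[CH2:5])cc1.C[S:3][OH:9]` and start with the bonds that have to be made and broken: H4-O9 forms, H4-C4 breaks, C5-S3 breaks, S3-O9 drops to a single bond, and C4-C5 rises to a double bond. As drawn, from left to right, this step is a sulfoxide syn elimination.

What do you have on the left? One neutral molecule, built on a benzene ring with two groups para to each other. One of them is a methyl ester, attached to the ring through its carbonyl carbon. The other is a two-carbon chain: C4 is bonded to the ring, and C5 stands next along the chain. What sits on C4? The ring, C5 and two hydrogens, and H4 is one of these. What sits on C5? C4, two hydrogens and S3. Now look at the sulfur. S3 bears C5, a methyl group and O9, and the drawing gives it a defined configuration. This makes the reactant a sulfoxide, with the oxygen on S3 and the transferring hydrogen on the benzylic carbon, C4.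

Where do the atoms go? The one reactant gives two products, both neutral. The first is a styrene: C4 now bears the ring, one hydrogen and a double bond to C5, and C5 is a terminal methylene group. The ester group stays on the ring as drawn. The second is a small sulfenic acid, in which S3 bears its methyl group and O9, and O9 now bears the former H4.

Electronic energies in the gas phase, barriers from the reactant at its lowest located minimum; both levels on geometries from B3LYP-D3(BJ)/def2-SVP. 22.8 kcal/mol at B3LYP-D3(BJ)/def2-SVP, 33.8 kcal/mol at ωB97M-V/def2-TZVP: this step's barrier moves by +11.0 kcal/mol between the two. For that change the class's median is +12.0 kcal/mol over 35 steps computed alike; eight of ten lie between +10.6 kcal/mol and +13.9 kcal/mol; this step lies inside that span. Add the class's median to a barrier at B3LYP-D3(BJ)/def2-SVP: in eight of ten or more of these steps the sum lay within 1.9 kcal/mol of the barrier at ωB97M-V/def2-TZVP; on a next step of the class allow for as much. On this step itself 22.8 kcal/mol with the median added gives 34.8 kcal/mol, 1.0 kcal/mol from the 33.8 kcal/mol at ωB97M-V/def2-TZVP: within that allowance; with nothing added the two barriers lie 11.0 kcal/mol apart; this step is itself among the 35 steps counted.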